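The bonds that have to be made and broken stand in the reaction as drawn, `CC(=O)O[CH:6]=[CH2:3].Fc1c(F)c(F)c([C:7](=[O:5])[O:2][OH:10])c(F)c1F>>CC(=O)O[C@@H:6]1[CH2:3][O:10]1.Fc1c(F)c(F)c([C:7]([OH:5])=[O:2])c(F)c1F`: C3-O10 forms, C6-O10 forms and H10-O5 forms, while O10-H10 breaks and O10-O2 breaks. As drawn, from left to right, this step is an epoxidation of an alkene by a peracid (the Prilezhaev reaction). Read the drawing atom by atom. O10 starts out between O2 and H10 and ends up bonded to C3 and C6. C3-C6 drops to a single bond. The product `CC(=O)O[C@@H:6]1[CH2:3][O:10]1` holds a three-membered ring, with the ester group still attached. H10 starts on O10 and ends on O5. On the acid side, C7-O5 drops to a single bond and O2-C7 rises to a double bond. The product `O=C(O)c1c(F)c(F)c(F)c(F)c1F` is what remains.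

A careful reader stops here and asks what a single figure for this step means. Which energy is meant, counted from which starting point, at which level of theory? Each of these has to be pinned down before a barrier can be quoted at all. For everything that comes now, barriers are counted from the separated molecules; unless something else is named they are given in electronic energy, in the gas phase, at ωB97M-V/def2-TZVP//B3LYP-D3(BJ)/def2-SVP. On those terms the calculation finds a barrier above the separated molecules, in electronic energy at ωB97M-V/def2-TZVP//B3LYP-D3(BJ)/def2-SVP in the gas phase that comes to 19.9 kcal/mol.

Is that starting point beyond question? What does a second count give? The saddle point then carries a barrier above the complex of the two partners, in electronic energy at ωB97M-V/def2-TZVP//B3LYP-D3(BJ)/def2-SVP in the gas phase that comes to 27.3 kcal/mol. How far apart do the two zeros lie at the level of the geometries? Counted from the complex of the two partners the barrier in electronic energy at B3LYP-D3(BJ)/def2-SVP in the gas phase is 10.9 kcal/mol higher than counted from the separated molecules. One caution: in a basis of this size each partner borrows the other's basis functions once the two are close, which lowers the complex and the transition state by a few kcal/mol against the separated molecules (basis-set superposition).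

A sceptic also has to ask about the method. What happens if the geometries stay as they are and only the level changes? The barrier in electronic energy above the separated molecules in the gas phase, always with the saddle point and the minima on both sides as optimised at B3LYP-D3(BJ)/def2-SVP, comes to 8.1 kcal/mol at B3LYP-D3(BJ)/def2-SVP, 12.1 kcal/mol at PBE0-D3(BJ)/def2-SVP, 16.9 kcal/mol at ωB97X-D/6-311+G(d,p), 18.0 kcal/mol at ωB97X-D/def2-SVP and 19.9 kcal/mol at ωB97M-V/def2-TZVP. What is the shift of each against the level of the geometries? Taking the levels one at a time, from B3LYP-D3(BJ)/def2-SVP to PBE0-D3(BJ)/def2-SVP//B3LYP-D3(BJ)/def2-SVP the barrier, counted from the separated molecules, rises by 4.0 kcal/mol; both barriers are in electronic energy in the gas phase. Next, from B3LYP-D3(BJ)/def2-SVP to ωB97X-D/6-311+G(d,p)//B3LYP-D3(BJ)/def2-SVP the barrier, counted from the separated molecules, rises by 8.8 kcal/mol; both barriers are in electronic energy in the gas phase. Last of the three, from B3LYP-D3(BJ)/def2-SVP to ωB97X-D/def2-SVP//B3LYP-D3(BJ)/def2-SVP the barrier, counted from the separated molecules, rises by 9.9 kcal/mol; both barriers are in electronic energy in the gas phase.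

One question remains: where does the step lead? The step has a reaction energy between the minima at the two ends of the path, in electronic energy at B3LYP-D3(BJ)/def2-SVP in the gas phase that comes to -52.0 kcal/mol. The step also has a reaction energy between the minima at the two ends of the path, in electronic energy at ωB97M-V/def2-TZVP//B3LYP-D3(BJ)/def2-SVP in the gas phase that comes to -53.8 kcal/mol.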